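I start with the drawing: `COC(=O)c1ccc(-c2ccc[c:2]([N+:8]#[C-:9])c2)cc1>>COC(=O)c1ccc(-c2ccc[c:2]([C:9]#[N:8])c2)cc1`. C2 is a carbon of a benzene ring, and it carries N8. N8 carries C9 through a triple bond. On the left N8 has a formal plus charge and C9 a formal minus charge. C9 has no other neighbour there. Next to C2 stand two ring carbons that each bear one hydrogen. Beyond one of these comes the ring carbon that links to a second benzene ring. That second ring holds a methyl ester group para to the link. No bond in the ester group changes. The labelled atoms are the three I follow: C2, N8 and C9.

On the right C9 sits on C2, and N8 is the terminal atom. The triple bond stands on both sides, and the formal charges are gone. The atom bound to the ring changes from N8 to C9, and the ring itself stays. So two bonds change: C2-C9 forms and C2-N8 breaks.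

The step drawn here, read from left to right, is a rearrangement of an isocyanide to a nitrile.

I have my list of questions now. Does the path pass through an intermediate? How high is the barrier? Where does the transition state lie? Do the two bonds change together or one after the other? And how does the right end stand against the left end? I will walk the path from the left end to the right end and settle each in turn.

Before any height I fix my terms. What follows is electronic energy at B3LYP-D3(BJ)/def2-SVP in the gas phase wherever nothing else is named, with each barrier counted from the minimum at the reactant end of the path. And by bond order is meant the Wiberg bond order in the IAO basis, by charge the IAO charge.

Now the intermediate question. The path runs in one stage. I take that and move on to the saddle point.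

Where does it lie? The transition state lies at 63% of the stretch of the path in which the bonds change. At that place I look at the two bonds on C2, the one being made and the one being lost. At 63% of the stretch of the path in which the bonds change the electronic energy at B3LYP-D3(BJ)/def2-SVP in the gas phase is 42.2 kcal/mol above the minimum at the reactant end of the path, with C2-C9 at 1.64 Å (bond order 0.68), C2-N8 at 1.78 Å (0.45).

The barrier question comes next. The calculation gives a barrier of 42.2 kcal/mol in electronic energy above the minimum at the reactant end of the path at B3LYP-D3(BJ)/def2-SVP in the gas phase. Beside it stands a barrier of 37.2 kcal/mol in electronic energy above the minimum at the reactant end of the path at ωB97M-V/def2-TZVP//B3LYP-D3(BJ)/def2-SVP in the gas phase. I note both and go on.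

How far have the bond changes come at this saddle point? Judged by how far the bond changes have come, the transition state is late.

Now the two bonds against each other. Where does each one reach the middle of its change? C2-C9 reaches half of its change at 54% of the stretch of the path in which the bonds change, and C2-N8 reaches half of its change at 56% of that stretch. I write those two places down and leave them as they stand.

Then I walk on past the saddle point and look at the same two bonds once again. At 97% of the stretch of the path in which the bonds change the electronic energy at B3LYP-D3(BJ)/def2-SVP in the gas phase is 22.1 kcal/mol above the minimum at the reactant end of the path, with C2-C9 at 1.49 Å (bond order 0.99), C2-N8 at 2.20 Å (0.06).

The point at 97% of that stretch is not the path's end: its energy stands 41.3 kcal/mol above the minimum at the product end of the path. The step has a -19.2 kcal/mol reaction energy in electronic energy between the minima at the two ends of the path at B3LYP-D3(BJ)/def2-SVP in the gas phase.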